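In `O=[C:9]1CC=N[CH:5]1[C-:4]=[NH2+:7]>>O=[C:9]1CC=N[CH:5]=[C:4]1[NH2:7]`, the bond to be made is C9-C4 and the bond to be broken is C9-C5. A carbon-carbon bond forms, a carbon-carbon bond breaks, a carbon-carbon single bond becomes a double bond and a carbon-nitrogen double bond becomes a single bond: this step and the other members of its class, steps that start from one molecule, taken from a public data set and computed anew, share this pattern of bonds. For the class it counts which bonds change and which of them share an atom, nothing else in the molecule; no member has more than 9 non-hydrogen atoms. The reactant contains a five-membered ring of C9, C5, a ring nitrogen, the carbon double-bonded to that nitrogen and a methylene carbon. C9 is the carbonyl carbon of the ring, bonded to C5 and to the methylene carbon. C5 bears one hydrogen, the ring nitrogen and, outside the ring, C4. C4 carries no hydrogen and a formal negative charge, and it is double-bonded to N7, which bears two hydrogens and a formal positive charge. These two formal charges stand on adjacent atoms, and the reactant is neutral overall. The step turns this one molecule into an isomer. C9-C5, a ring bond, breaks and C9-C4 forms. C4-N7 drops to a single bond and C4-C5 rises to a double bond. At the saddle point three of the four labelled atoms form a ring, and N7 lies outside it. New in the product is a six-membered ring that holds C4 between C9 and C5, with C4 bearing N7 as an uncharged amino group. Measured from the minimum at the reactant end of the path, the two barriers share one level, B3LYP-D3(BJ)/def2-SVP in the gas phase, which also gave geometries and harmonic frequencies; in this class one molecule passes through the saddle point. To the electronic barrier is added the change in zero-point energy, the energy that a molecule's vibrations keep even at absolute zero. The electronic barrier of this step, 15.0 kcal/mol, becomes 14.1 kcal/mol with zero-point energy: the correction amounts to -0.9 kcal/mol. Four in five of 114 counted steps of the class show a correction from -2.2 kcal/mol to -1.3 kcal/mol, median -1.7 kcal/mol; this step's correction lies over that range. To estimate a further step of this class, take 1.7 kcal/mol off its electronic barrier and expect to be within 0.5 kcal/mol, as for at least four in five counted steps. 15.0 kcal/mol less 1.7 kcal/mol leaves 13.3 kcal/mol; computed: 14.1 kcal/mol; the gap, 0.8 kcal/mol, lies outside the margin.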